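Groups first, read off the reactant as drawn, `C[BH-:8](C)[N+:1](c1ccoc1)=[CH2:4]`: B8 carries two methyl groups and the hydrogen H8, and has a formal negative charge. Its neighbour N1 has a formal positive charge and bears a furan ring. That ring has five atoms, four carbons and one oxygen. The ring carbon attached to N1 has two ring carbons as neighbours, and one of those two is bonded to the ring oxygen. The third reacting atom, C4, is a methylene end with two hydrogens, joined to N1 by a double bond. C4 is two bonds from B8, by way of N1. What happens: H8 moves as a hydride from boron to carbon, the B8-H8 bond breaks, the new H8-C4 bond forms, and C4-N1 drops to a single bond. What is new in the product, `C[B:8](C)[N:1](c1ccoc1)[CH3:4]`: C4 is a methyl carbon carrying the former H8, and B8 is a formally neutral three-coordinate boron, with N1 a formally neutral nitrogen.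

This reaction's class has a card (the numbers of one class's reactions, counted together), which rests on 37 reactions of our own computing; each is, as drawn, a hydride shift from boron to carbon in the Lewis adduct of a borane and an imine; without exception they start from the adduct of borane or dimethylborane and an imine of formaldehyde, and have their barrier counted from that adduct, not from the free reactants. Measured from the minimum at the reactant end of the path, every barrier here is an electronic energy at ωB97M-V/def2-TZVP//B3LYP-D3(BJ)/def2-SVP in the gas phase. Half of the card's barriers lie under 25.5 kcal/mol, half over it; the middle eight tenths reach from 22.3 kcal/mol to 27.5 kcal/mol. The card's test on itself: each member is left out in turn and given the median of the others; the mean absolute error is 1.9 kcal/mol, and 68% of the estimates lie within two kcal/mol. The card's estimate for this reaction, made without it, comes to 25.6 kcal/mol. Computed for this reaction itself, the barrier is 22.9 kcal/mol. Of the card's barriers eight in ten fill a range, and this one lies inside it. At 2.7 kcal/mol too high, the estimate's miss is larger than the card's mean error of 1.9 kcal/mol. At the saddle point, H8-C4 measures 1.89 Å to 2.07 Å in eight of ten of the card's reactions, 1.96 Å by the card's estimate and 1.89 Å in the calculation; B8-H8 measures 1.25 Å to 1.27 Å in eight of ten of the card's reactions, 1.26 Å by the card's estimate and 1.27 Å in the calculation.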